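`C1CC1[CH2:4][OH:1].C/[CH:8]=[N:6]/C>>C1CC1[CH:4]=[O:1].C[CH2:8][NH:6]C`

`FC(F)[CH2:4][OH:1].C/[CH:8]=[N:6]/C>>FC(F)[CH:4]=[O:1].C[CH2:8][NH:6]C`

Taken from left to right as drawn, each of the two reactions is an uncatalysed transfer of two hydrogens from an alcohol to an imine.

The imine is the same in both reactions, and it stands on the left-hand side beside an alcohol, in which C4 carries O1 and H4, and O1 carries H1. The right-hand side holds an aldehyde, formed from that alcohol, and a secondary amine, formed from that imine. The right-hand side has H4-C8 and H1-N6 as new bonds, and H4-C4 and O1-H1 are lost. C4-O1 rises to a double bond, and C8-N6 drops to a single bond. The one group that is changed is the substituent on C4: a three-membered carbon ring in the cyclopropyl member, a difluoromethyl group in the difluoromethyl member. On both sides of each reaction this group is bonded directly to C4, an atom whose bonds change.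

Reaction energies are ranked with their signs, the more negative being the lower, and not ranked at 1.0 kcal/mol or less apart; the reaction energies compared are electronic ones, for the gas phase; at neither level is a structure relaxed again: reactants and products stand as optimised at B3LYP-D3(BJ)/def2-SVP; either member's reaction energy is a difference between the separate, relaxed molecules of the two sides: right-hand side less left-hand side. The reaction energies at B3LYP/def2-SVP are -7.6 kcal/mol (the cyclopropyl member) and 4.3 kcal/mol (the difluoromethyl member): a difference of 11.9 kcal/mol, and the cyclopropyl member lies lower. The cyclopropyl member has a reaction energy of -7.9 kcal/mol at B3LYP-D3(BJ)/def2-SVP, the difluoromethyl member one of 4.0 kcal/mol; the two differ by 11.9 kcal/mol, with the cyclopropyl member the lower. The difluoromethyl member's reaction energy less the cyclopropyl member's equals the energy of an exchange on paper, in which the difluoromethyl member's reaction runs forwards and the cyclopropyl member's backwards. From B3LYP/def2-SVP to B3LYP-D3(BJ)/def2-SVP, -0.3 kcal/mol is the shift of the cyclopropyl member's reaction energy and -0.3 kcal/mol that of the difluoromethyl member's; the difference is +11.9 kcal/mol both times: unchanged to the tenth. For 169 counted pairs from 157 reactions of the class, the median sizes are 0.5 kcal/mol for the shift of a reaction energy and 0.2 kcal/mol for the change of a difference; in eight pairs out of ten the change stays at 0.6 kcal/mol or less; 117 pairs can be ranked at B3LYP/def2-SVP, and at B3LYP-D3(BJ)/def2-SVP the ranking is unchanged in 109, reversed in none and lost, as too close, in 8; this pair is one of the pairs counted for the class. Given a further pair from this class, take the difference at B3LYP-D3(BJ)/def2-SVP to be its value at B3LYP/def2-SVP: within 0.6 kcal/mol of that value eight times out of ten; the ranking is kept in 109 of 117 ranked pairs; one reaction energy alone shifts by 0.5 kcal/mol in the median, at least double the 0.2 kcal/mol of a difference; agreement between the two settings is counted; the accuracy of either level is a separate matter. In this pair the difference is the same to the tenth at both settings, within the rule's 0.6 kcal/mol; at B3LYP/def2-SVP as at B3LYP-D3(BJ)/def2-SVP, the lower reaction energy belongs to the cyclopropyl member.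

How often such an estimate holds was counted on some computed cases of the class; for further cases it may hold less often.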